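For the step `COc1cc(-c2nnc3n([C:9](c4ccc(F)cc4)=[CH2:2])cc(Cl)cc2-3)ccc1-n1cnc(C)c1.F[C:3](F)F>>COc1cc(-c2nnc3n([C:9](c4ccc(F)cc4)[CH2:2][C:3](F)(F)F)cc(Cl)cc2-3)ccc1-n1cnc(C)c1`, which bonds change, what does the transition state look like, and how large is the barrier?

The bond C2-C3 has to form, and no bond has to break as drawn. C2-C9 turns into a single bond. The change drawn is an addition of a carbon radical at the methylene carbon of a vinyl arene. Now the groups on the reacting atoms. C2 is the methylene carbon and carries two hydrogens. C9, its partner in the double bond, carries the fluorophenyl ring and a nitrogen of the fused ring system. C3 belongs to the trifluoromethyl radical, carries three fluorines and bears the unpaired electron. In the product as drawn, the unpaired electron is on C9.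

Two questions about geometry are open. How far apart are C2 and C3 in the transition state, and how far has C2-C9 stretched there? The double bond of the substrate enters with C2-C9 measuring 1.32 Å in the path's first minimum. Between the two partners, the computation returns C2-C3 at 2.44 Å at the transition state, beside C2-C9 of length 1.34 Å in the transition structure. The product shows C2-C3 of length 1.53 Å at the product end of the path and a C2-C9 distance of 1.49 Å at the product end of the path.

What remains is the energy: how large is the barrier, and where does the step finish? For the energies, values are gas-phase free energy (1 atm, 298 K, low modes treated after Grimme), measured from the complex of both partners. The neural network potential OrbMol v2 produced both energies and geometries. Joining C3 to C2 costs a 4.0 kcal/mol barrier. The step closes with a reaction energy of -36.4 kcal/mol, between the two end minima. The start is one located arrangement of the partners, in one conformer, which need not be the lowest. The potential approximates ωB97M-V in def2-TZVPD.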